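`O=C1CC[N+:8](=[CH2:1])[N-:2]1.c1cc(C[C:9]#[CH:3])co1`

Two bonds have to be made: C1-C9 and N2-C3. No drawn bond has to be broken outright. Here is the step as drawn: `O=C1CC[N+:8](=[CH2:1])[N-:2]1.c1cc(C[C:9]#[CH:3])co1>>O=C1CC[N:8]2[CH2:1][C:9](Cc3ccoc3)=[CH:3][N:2]12`. The step drawn here, read from left to right, is a 1,3-dipolar cycloaddition of an azomethine imine to an alkyne.

I take the left partner now: `[CH2:1]=[N+:8]1CCC(=O)[N-:2]1`. Its ring has five atoms. N8 carries a positive charge and N2 a negative charge. These two nitrogens are bonded to each other. C1 is the methylene carbon on N8, joined to it by a double bond. N2 is also bonded to the carbonyl carbon of the ring.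

Now the other partner: `[CH:3]#[C:9]Cc1ccoc1`. C3 is the terminal alkyne carbon and bears the hydrogen. C9 is the inner alkyne carbon. It carries the methylene group that leads to the furan ring.

So I map it. C1 goes to C9. N2 goes to C3. That closes a new ring through N8, C1, C9, C3 and N2. The product is `O=C1CC[N:8]2[CH2:1][C:9](Cc3ccoc3)=[CH:3][N:2]12`, with two five-membered rings that share the nitrogen-nitrogen bond. C1-N8 drops to a single bond. C9-C3 is drawn triple in the alkyne and double in the product. C3 keeps its hydrogen. The furan ring stays as drawn, linked through its methylene group to C9. The two formal charges are gone.

That settles the drawing. I turn to the path, and I need my conventions in place. What follows is electronic energy at B3LYP-D3(BJ)/def2-SVP in the gas phase, with each barrier counted from the complex of the two partners, wherever nothing else is named. Also, by bond order is meant the Wiberg bond order in the IAO basis.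

I look at C1, C9, N2 and C3 on the climb, where the point at 25% of the stretch of the path in which the bonds change has an electronic energy at B3LYP-D3(BJ)/def2-SVP in the gas phase of 12.9 kcal/mol above the complex of the two partners, with 2.36 Å for C1-C9 (bond order 0.19), 2.34 Å for N2-C3 (0.17).

Where does the transition state lie? The transition state is reached at 37% of the stretch of the path in which the bonds change.

How high is the barrier? The computed profile has a barrier that comes to 14.5 kcal/mol above the complex of the two partners, in electronic energy at B3LYP-D3(BJ)/def2-SVP in the gas phase. Beside it stands a barrier that comes to 17.7 kcal/mol above the complex of the two partners, in electronic energy at ωB97M-V/def2-TZVP//B3LYP-D3(BJ)/def2-SVP in the gas phase.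

How far have the two forming bonds come at the transition state? At the transition state the two forming bonds stand, on average, at 29% of their change in bond order; under 40% counts as early and over 60% as late, so it is early; the per cent of the stretch measures something else, the place on the way. Along the path the bonds change in one stage.

I return to C1, C9, N2 and C3, and the point at 99% of the stretch of the path in which the bonds change has an electronic energy at B3LYP-D3(BJ)/def2-SVP in the gas phase of 36.7 kcal/mol below the complex of the two partners, with 1.53 Å for C1-C9 (bond order 0.98), 1.51 Å for N2-C3 (0.99). The path goes on beyond the point at 99% of that stretch: the energy there is still 15.7 kcal/mol above the minimum at the product end of the path. The calculation gives a reaction energy of -52.4 kcal/mol between the minima at the two ends of the path, in electronic energy at B3LYP-D3(BJ)/def2-SVP in the gas phase.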